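Look at what sits on the reacting atoms. Take `c1ccc([C:1]#[N+:2][S-:5])cc1`: C1 carries a phenyl group and a triple bond to N2, N2 bears the formal positive charge, and S5, bonded to N2, bears the formal negative charge. Now take `C[Se][CH:4]=[CH2:7]`: C4 and C7 share a double bond, C4 carries a selenium atom with a methyl group on it, and C7 is a methylene end.

That gives you two ends on one molecule, C1 and S5, and two ends on the other, C4 and C7. How can they pair up? There are two ways, and each joins the molecules by two new bonds. Either way the drawn product has a five-membered ring of sulfur, nitrogen and three carbons.

Write one way out: `c1ccc([C:1]#[N+:2][S-:5])cc1.C[Se][CH:4]=[CH2:7]>>C[Se][C@H:4]1[S:5][N:2]=[C:1](c2ccccc2)[CH2:7]1`. This is the path called substituted carbon at sulfur. Here C1-C7 forms and S5-C4 forms, and you arrive at `C[Se][C@@H]1CC(c2ccccc2)=NS1`, where the selenium-bearing carbon is bonded to sulfur. Now write the other way: `c1ccc([C:1]#[N+:2][S-:5])cc1.C[Se][CH:4]=[CH2:7]>>C[Se][C@H:4]1[C:1](c2ccccc2)=[N:2][S:5][CH2:7]1`. This is the path called substituted carbon at carbon. Here C1-C4 forms and S5-C7 forms, and you arrive at `C[Se][C@@H:4]1[CH2:7][S:5][N:2]=[C:1]1c1ccccc1`, where the selenium-bearing carbon is bonded to the phenyl-bearing carbon. On both paths C4-C7 drops to a single bond and C1-N2 drops to a double bond.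

What would you expect from the structures alone? The forecaster reasoned that the lone pairs on selenium would push density onto C7 and make it the nucleophilic end of the double bond. It reasoned that C4 would best bear positive character. The forecaster judged that C1 would be the electrophilic end of the other molecule and that S5 would be its soft, nucleophilic end. The forecaster argued that the substituted carbon at sulfur path would match these tendencies, with C7 bonding to C1 and S5 bonding to C4. It argued that the rival path would force the polarity backwards. The forecaster expected that the substituted carbon at sulfur path would have the lower barrier.

Now to the calculation: unless something else is named, an energy here is an electronic energy at ωB97M-V/def2-TZVP on geometries from B3LYP-D3(BJ)/def2-SVP in the gas phase and a barrier is counted from the separated molecules. On the two barriers, the blind forecast that the substituted carbon at sulfur path would have the lower barrier does not hold: the barrier in electronic energy above the separated molecules at ωB97M-V/def2-TZVP//B3LYP-D3(BJ)/def2-SVP in the gas phase on the substituted carbon at carbon path, 9.3 kcal/mol, and that on the substituted carbon at sulfur path, 9.2 kcal/mol, are about the same.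

How far apart do the two saddle points lie in energy? The barrier in electronic energy above the separated molecules at ωB97M-V/def2-TZVP//B3LYP-D3(BJ)/def2-SVP in the gas phase of the substituted carbon at sulfur path and that of the substituted carbon at carbon path lie 0.1 kcal/mol apart, which counts as about the same. The substituted carbon at sulfur path and the substituted carbon at carbon path lie too close to name a winner.

And what of the two products, each with its ring closed? The reaction energy in electronic energy between the separate, relaxed molecules of the two sides at ωB97M-V/def2-TZVP//B3LYP-D3(BJ)/def2-SVP in the gas phase on the substituted carbon at carbon path, -52.8 kcal/mol, and that on the substituted carbon at sulfur path, -52.9 kcal/mol, are about the same.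

Turn now to the structures of the two transition states, and you need two definitions for that. By bond order is meant the Wiberg bond order in the IAO basis, by charge the IAO charge, at B3LYP-D3(BJ)/def2-SVP. Where on the path do these structures stand? The transition state is early in both paths. What do the two paths share there? The two paths are about the same in the mean share of their change in bond order that the two forming bonds have made and the charge on C1, all at the transition state.

What differs, then? Start with the synchronicity. The synchronicity at the transition state of the substituted carbon at carbon path, 0.97, is larger than that at the transition state of the substituted carbon at sulfur path, 0.79. At the transition state of the substituted carbon at carbon path, S5-C7 and C1-C4 are about equally far along.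

Next, the atoms. Take S5, which ends up bonded to carbon on both paths: the charge on S5 at the transition state of the substituted carbon at sulfur path, -0.02 e, is more negative than that at the transition state of the substituted carbon at carbon path, 0.05 e. The two carbons of the former double bond show a charge of -0.30 e on C4 at the transition state of the substituted carbon at carbon path and a charge of -0.26 e on C7. Beside these stand a charge of -0.32 e on C7 at the transition state of the substituted carbon at sulfur path and a charge of -0.26 e on C4.

What does the method behind the geometries give for the same two barriers? The barrier in electronic energy above the separated molecules at B3LYP-D3(BJ)/def2-SVP in the gas phase on the substituted carbon at carbon path, 4.7 kcal/mol, is higher than that on the substituted carbon at sulfur path, 3.4 kcal/mol.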